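What sits on the reacting atoms of `[CH:9]#[N+:6][NH-:5].C[C:3]#[C:1]c1cccc(Cl)c1>>C[c:3]1[nH:5][n:6][cH:9][c:1]1-c1cccc(Cl)c1`? C9 carries one hydrogen and N5 carries one hydrogen, with the positively charged N6 between them and the negative charge drawn on N5. On the other partner, C1 bears the chlorophenyl ring and C3 bears the methyl group. The step drawn here, read from left to right, is a 1,3-dipolar cycloaddition of a nitrile imine to an alkyne. Two new bonds, C9-C1 and N5-C3, close the five-membered ring of the product.

What could be said of the height of this step from the structures alone? The forecaster reasoned that an internal alkyne should be a less reactive partner than a terminal one because its two substituents would have to bend away. It reasoned that the unstable high-energy dipole should still find a small orbital gap to the alkyne. It reasoned that turning a triple bond and a reactive dipole into the product ring should release energy, since that ring would be gained outright.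

A height has to be defined before it can be judged: the level is ωB97M-V/def2-TZVP//B3LYP-D3(BJ)/def2-SVP in the gas phase, the energies are given in electronic energy and a barrier is counted from the separated molecules, unless something else is named. The calculation puts the climb at a 10.7 kcal/mol barrier above the separated molecules, in electronic energy at ωB97M-V/def2-TZVP//B3LYP-D3(BJ)/def2-SVP in the gas phase. The blind forecast of 12.0 kcal/mol for the barrier in electronic energy above the separated molecules at ωB97M-V/def2-TZVP//B3LYP-D3(BJ)/def2-SVP in the gas phase proved 1.3 kcal/mol too high, which counts as a hit.

Does that figure survive a change in the kind of energy? Zero-point energy brings an 11.8 kcal/mol barrier above the separated molecules, in electronic energy with zero-point energy at ωB97M-V/def2-TZVP//B3LYP-D3(BJ)/def2-SVP in the gas phase. Enthalpy brings an 11.2 kcal/mol barrier above the separated molecules, in enthalpy at ωB97M-V/def2-TZVP//B3LYP-D3(BJ)/def2-SVP in the gas phase. For free energy, the step shows a 24.0 kcal/mol barrier above the separated molecules, in free energy (harmonic, 1 atm) at ωB97M-V/def2-TZVP//B3LYP-D3(BJ)/def2-SVP in the gas phase. On the geometry's own footing, the barrier, counted from the separated molecules, rises by 13.3 kcal/mol when free energy (harmonic, 1 atm) takes the place of electronic energy at B3LYP-D3(BJ)/def2-SVP in the gas phase.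

How much depends on the handling of soft vibrations? The treatment of low modes after Grimme gives each vibration an entropy between that of a harmonic oscillator and that of a free rotor, the softer the vibration the closer to the rotor, while zero-point energy and enthalpy stay harmonic. That treatment yields a 24.1 kcal/mol barrier above the separated molecules, in free energy (low modes after Grimme, 1 atm) at ωB97M-V/def2-TZVP//B3LYP-D3(BJ)/def2-SVP in the gas phase. And the standard state? The alternative gives a 22.1 kcal/mol barrier above the separated molecules, in free energy (harmonic, 1 M) at ωB97M-V/def2-TZVP//B3LYP-D3(BJ)/def2-SVP in the gas phase, and with the soft vibrations treated as just described, a 22.2 kcal/mol barrier above the separated molecules, in free energy (low modes after Grimme, 1 M) at ωB97M-V/def2-TZVP//B3LYP-D3(BJ)/def2-SVP in the gas phase.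

What do other levels give on the same geometries? The barrier in electronic energy above the separated molecules in the gas phase, always with the saddle point and the minima on both sides as optimised at B3LYP-D3(BJ)/def2-SVP, comes to 8.2 kcal/mol at B3LYP-D3(BJ)/def2-SVP, 12.8 kcal/mol at B3LYP/6-31G(d), 6.6 kcal/mol at B3LYP-D3(BJ)/6-31G(d), 10.3 kcal/mol at M06-2X/6-311+G(d,p) and 10.7 kcal/mol at ωB97M-V/def2-TZVP. Taking each against the optimisation level in turn, from B3LYP-D3(BJ)/def2-SVP to B3LYP/6-31G(d)//B3LYP-D3(BJ)/def2-SVP the barrier, counted from the separated molecules, rises by 4.6 kcal/mol; both barriers are in electronic energy in the gas phase. Then, from B3LYP-D3(BJ)/def2-SVP to B3LYP-D3(BJ)/6-31G(d)//B3LYP-D3(BJ)/def2-SVP the barrier, counted from the separated molecules, falls by 1.6 kcal/mol; both barriers are in electronic energy in the gas phase. Then again, from B3LYP-D3(BJ)/def2-SVP to M06-2X/6-311+G(d,p)//B3LYP-D3(BJ)/def2-SVP the barrier, counted from the separated molecules, rises by 2.1 kcal/mol; both barriers are in electronic energy in the gas phase.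

What of a surrounding continuum? The barrier, counted from the separated molecules, rises by 1.5 kcal/mol on the way from the gas phase into a conductor-like polarizable continuum model of toluene, at B3LYP-D3(BJ)/def2-SVP, in electronic energy. With the other model of that solvent, the barrier, counted from the separated molecules, rises by 1.1 kcal/mol on the way from the gas phase into the SMD (solvation model based on density) continuum model of toluene, at B3LYP-D3(BJ)/def2-SVP, in electronic energy. A second solvent comes next: the barrier, counted from the separated molecules, rises by 2.6 kcal/mol on the way from the gas phase into a conductor-like polarizable continuum model of acetonitrile, at B3LYP-D3(BJ)/def2-SVP, in electronic energy. Its other model completes the check: the barrier, counted from the separated molecules, rises by 2.0 kcal/mol on the way from the gas phase into the SMD (solvation model based on density) continuum model of acetonitrile, at B3LYP-D3(BJ)/def2-SVP, in electronic energy.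

Where does the step lead? The path ends with a reaction energy of -100.7 kcal/mol between the minima at the two ends of the path, in electronic energy at B3LYP-D3(BJ)/def2-SVP in the gas phase. The refined energies give a reaction energy of -104.9 kcal/mol between the minima at the two ends of the path, in electronic energy at ωB97M-V/def2-TZVP//B3LYP-D3(BJ)/def2-SVP in the gas phase. The isolated species give a reaction energy of -109.4 kcal/mol between the separate, relaxed molecules of the two sides, in electronic energy at ωB97M-V/def2-TZVP//B3LYP-D3(BJ)/def2-SVP in the gas phase. The blind forecast of -72.0 kcal/mol for the reaction energy in electronic energy between the separate, relaxed molecules of the two sides at ωB97M-V/def2-TZVP//B3LYP-D3(BJ)/def2-SVP in the gas phase proved 37.4 kcal/mol too high.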